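`Fc1ccccc1[C:7]#[N+:3][S-:4].c1csc([CH:1]=[CH2:2])n1>>Fc1ccccc1[C:7]1=[N:3][S:4][C@H:1](c2nccs2)[CH2:2]1`

`Fc1ccccc1[C:7]#[N+:3][S-:4].O=C[CH:1]=[CH2:2]>>O=C[C@H:1]1[S:4][N:3]=[C:7](c2ccccc2F)[CH2:2]1`

Each of the two reactions drawn here, read from left to right, is a 1,3-dipolar cycloaddition of a nitrile sulfide to an alkene.

The single change between the two structures is the group on C1 of the alkene: the thiazol-2-yl member has a thiazol-2-yl group there, attached through the ring carbon between its sulfur and nitrogen atoms, and the formyl member has a formyl group, attached through its carbonyl carbon. C1 is itself a reacting atom, so the varied group stands directly on an atom that gains a bond. The nitrile sulfide is the same molecule in both members. Its C7 is bonded to a phenyl ring that has fluorine on the ring carbon next to the one attached to C7. C7 is triply bonded to N3, which is drawn with a positive formal charge, and N3 is bonded to S4, which is drawn with a negative formal charge. The alkene double bond is C2-C1, and C2 is a methylene end. Two bonds form in each reaction: C7-C2 and S4-C1. No pair of bonded atoms comes apart. C2-C1 drops to a single bond, and C7-N3 is drawn as a double bond in the product. Each product is neutral as drawn and contains a five-membered ring of three carbon atoms, one nitrogen atom and one sulfur atom, with the nitrogen and sulfur bonded to each other. In that ring, C7 keeps the fluorinated phenyl ring, and C1, bonded to S4, keeps the varied group.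

The energies at both levels rest on the geometries optimised at B3LYP-D3(BJ)/def2-SVP; which barrier is the lower is said only for gaps over 1.0 kcal/mol; electronic energy and the gas phase hold for every barrier here; both members' barriers are counted from the separated molecules. At M06-2X/def2-TZVP one finds a barrier of 9.2 kcal/mol for the thiazol-2-yl member and of 6.9 kcal/mol for the formyl member, a gap of 2.3 kcal/mol with the formyl member as the lower. For the thiazol-2-yl member the barrier at ωB97M-V/def2-TZVP is 7.7 kcal/mol, for the formyl member it is 5.7 kcal/mol: the formyl member has the lower one, by 2.0 kcal/mol. The change from M06-2X/def2-TZVP to ωB97M-V/def2-TZVP moves the thiazol-2-yl member's barrier by -1.5 kcal/mol and the formyl member's by -1.2 kcal/mol; the gap, the formyl member's barrier less the thiazol-2-yl member's, goes from -2.3 kcal/mol to -2.0 kcal/mol: a move of 0.3 kcal/mol. For the 1,039 pairs counted in this class, which 586 reactions make up, the median size of a barrier's move is 1.3 kcal/mol, that of a gap's move 0.3 kcal/mol; 0.5 kcal/mol or less holds for eight of ten gaps; counted over the 696 pairs whose gap is called at M06-2X/def2-TZVP: the same order at ωB97M-V/def2-TZVP in 641, the other order in none, too close to call in 55; this pair is among those counted. When a further pair of the class is taken up, the gap at ωB97M-V/def2-TZVP is estimated as the gap at M06-2X/def2-TZVP, plus or minus 0.5 kcal/mol in eight cases of ten; a barrier by itself moves by 1.3 kcal/mol in the median, at least twice as far as a gap (0.3 kcal/mol); these numbers leave aside how near either level comes to the truth. This pair's gap moves by 0.3 kcal/mol, within the 0.5 kcal/mol that eight of ten keep; the pair's order holds: the formyl member has the lower barrier at M06-2X/def2-TZVP and at ωB97M-V/def2-TZVP.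

How often such an estimate holds was counted on some computed cases of the class; for further cases it may hold less often.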